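`C1N[C:2]12C[O:6][CH2:11]2>>C1N[C@H:2]1C[O+:6]=[CH-:11]` is the first reaction, and four of its atoms are named here. The reactant is a spiro compound: a three-membered ring that holds a nitrogen and a four-membered ring that holds an oxygen share one carbon. C2 is the shared carbon, bonded to four heavy atoms and to no hydrogen. O6 is the ring oxygen of the oxetane. C11 is the methylene carbon that links O6 to C2, and H11 is one of the two hydrogens on C11.

`C=[C:4]([C:3](O)=[O:5])[C:9](N)=O>>C=[C:4]=[C:3](O)[O:5][C:9](N)=O` is the second reaction, also with four named atoms, none of them a hydrogen. The reactant is an open chain: a terminal methylene group is doubly bonded to a carbon that bears a carboxylic acid group and a primary amide group. C4 is that central carbon. C3 is the carbon of the acid group and O5 its carbonyl oxygen. C9 is the carbon of the amide group, which keeps its own nitrogen and its own carbonyl oxygen on both sides of the arrow.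

In the spiro compound two bonds break and one forms. C2-C11 breaks, which opens the oxetane. C11-H11 breaks and C2-H11 forms: the hydrogen leaves the methylene carbon and ends on the former spiro carbon. C11-O6 rises to a double bond.

The product keeps the aziridine untouched. C2 is now a ring carbon with one hydrogen and a side chain, a methylene group that runs on to O6. O6 is drawn with a formal positive charge, and C11, left with one hydrogen, with a formal negative charge. C2 is marked a stereocentre in the product, which it is not in the reactant.

At the transition state three of the four named atoms, C2, C11 and H11, form a ring, and the bond from C11 to O6 lies outside it.

In the acid amide one bond forms and one breaks. C9-C4 breaks and C9-O5 forms: the amide carbon, with its nitrogen and its oxygen, moves from the central carbon to the carbonyl oxygen of the acid group. C3-O5 drops to a single bond and C3-C4 rises to a double bond. At the transition state C4, C3, O5 and C9 form a ring of four atoms.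

In this product C4 has two double bonds, one to the terminal methylene group and one to C3: it is the middle carbon of an allene. C3 bears the hydroxyl group that it had at the start and, through O5, a carbamate group. No atom is drawn with a formal charge.

Bonds to hydrogen can be counted off the drawings. The spiro compound has seven: two on the aziridine methylene group, one on the nitrogen and four on the two methylene groups of the oxetane. The acid amide has five: two on the terminal methylene group, two on the amide nitrogen and one on the hydroxyl group.

In both drawings a carbon-carbon single bond is given up, a carbon-oxygen bond changes its order and a group changes its place. In the first reaction the group is one hydrogen atom, which goes to the neighbouring carbon; in the second it is a carbamoyl group, which goes to an oxygen of the neighbouring group. The first reactant is made of two rings and ends with one of them; the second has no ring on either side of the arrow. The first product is drawn with two formal charges, the second with none. Each molecule holds one nitrogen, which takes no part in the changes.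

Read off the two drawings, one or more of the bonds that form or break in the first reaction end at a hydrogen atom, in the second reaction none does; both start from one molecule and end as one.

The level is ωB97M-V/def2-TZVP on geometries from B3LYP-D3(BJ)/def2-SVP in the gas phase throughout; each barrier is counted from the minimum at the reactant end of the path. A frequency calculation at B3LYP-D3(BJ)/def2-SVP gives the zero-point and thermal terms; the temperature is 298.15 K.

The first reaction's barrier in kcal/mol: electronic energy 86.7; with zero-point energy 82.5; enthalpy 82.6; free energy (harmonic, 1 atm) 82.5; free energy (low modes after Grimme, 1 M) 82.4. From electronic energy to free energy, the second reaction's barrier in kcal/mol reads 81.9 (electronic energy), 79.4 (zero-point energy added), 79.6 (enthalpy), 79.6 (free energy, harmonic, 1 atm), 79.2 (free energy, low modes after Grimme, 1 M).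

A move of the standard state from 1 atm to 1 M changes neither free-energy barrier: one species goes in and one saddle point comes out in each reaction. What is left of the last step once the standard state is set aside, about 0.0 in the first reaction and about -0.4 kcal/mol in the second, is the low modes' treatment after Grimme.

For the ring opening and the carbamoyl shift, adding zero-point energy moves the first reaction's barrier by -4.2 and the second reaction's by -2.5 kcal/mol: the first reaction's step is the lower by 1.7 kcal/mol. With C11-H11 among the bonds that break, above 2,500 cm-1 the first reaction has seven modes in the reactant and six at the saddle point, the second five and five; in both the first count equals the number of bonds to hydrogen atoms. On the side of the bonds to hydrogen, the modes above 2,500 cm-1 move the first reaction's barrier by -4.6 and the second's by -0.3 kcal/mol: the first reaction's part is the lower by 4.3 kcal/mol; all other modes together move the first's by +0.4 and the second's by -2.2 kcal/mol. As in 79 of 100 pairs of this kind, the reaction with a hydrogen among the atoms whose bonds form or break has the lower zero-point step. The modes above 2,500 cm-1 are the stretches of the bonds to hydrogen; in the first reaction the hydrogen whose bond breaks has no such stretch at the saddle point, and that stretch's zero-point energy comes off the barrier.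

Beside other moves of a hydrogen from carbon to carbon, -4.2 kcal/mol is the first reaction's zero-point step; the 830 reactions from one molecule, where a hydrogen goes from carbon to carbon, have a median of -3.7, with the first tenth at -5.2 and the last at -2.7 kcal/mol: it lies between the two tenths. Among migrations of a heavy-atom group, the second reaction's zero-point step, -2.5 kcal/mol, lies between the first and the last tenth of the 2,894 reactions from one molecule with no hydrogen among the atoms whose bonds form or break, whose changing bonds close a ring of four: median -1.9, first and last tenth -3.3 and -0.8 kcal/mol.

With the opened oxetane on one side and the migrated amide carbon on the other, the first reaction's barrier is the higher in both: by 4.8 kcal/mol in electronic energy and by 3.2 kcal/mol in free energy (low modes after Grimme, 1 M), a gap narrower by 1.6 kcal/mol.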